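The bonds to be broken in `C[c:2]1[n:8][n:6][n:4](-c2cccc(-c3ccc(Br)cc3)c2)[n:9]1>>C[C:2]#[N+:9][N-:4]c1cccc(-c2ccc(Br)cc2)c1.[N:8]#[N:6]` are C2-N8 and N4-N6, and the drawing has no new bond between atoms that were apart. The step drawn here, read from left to right, is a loss of dinitrogen from a 2-substituted tetrazole to a nitrile imine. The reactant is a five-membered ring of one carbon and four nitrogens, closed in the order C2, N8, N6, N4, N9. C2 is the ring carbon and bears a methyl group. N4 bears the aryl group, a benzene ring joined to N4 through one of its carbons, with a further benzene ring at the position meta to that carbon, and that further ring carries a bromine para to the link between the two rings. The reactant as drawn carries no formal charges. Cutting C2-N8 and N4-N6 opens the ring in two places and sets N6 and N8 free as a pair, drawn with a triple bond between them. The other product is an open chain running from the methyl group through C2, N9 and N4 to the aryl group. C2-N9 is drawn there as a triple bond. N9 carries a formal positive charge and N4 a formal negative charge. N4 has two neighbours in this chain, N9 and the aryl carbon, and N9 has two, C2 and N4. Every barrier here is an electronic energy at B3LYP-D3(BJ)/def2-SVP; nothing was optimised in a solvent model: the gas-phase geometries are kept, and the energy in such a model is computed on them as they are; the zero of every barrier is the reactant at its lowest located minimum. For this step the calculation gives a barrier of 39.0 kcal/mol in the gas phase and of 40.0 kcal/mol in a conductor-like polarizable continuum model of acetonitrile; the shift with the change of medium is +1.0 kcal/mol. Looking at all 274 counted steps of this class, the shift of the barrier has +3.0 kcal/mol as its median and +1.0 kcal/mol to +3.6 kcal/mol as the span of eight in ten; this step is one of the counted; it lies at the lower edge of that span. Turning to a further step of this class, the estimate of the barrier in the conductor-like model of acetonitrile is the value in the gas phase plus 3.0 kcal/mol; the margin on that is 2.0 kcal/mol, the farthest that the span runs from its median; what the margin covers is the shift's spread among the counted steps, not a model's error; more than half of the median shift is margin here (2.0 kcal/mol of 3.0 kcal/mol): the direction carries to a further step, the size much less so. For the step at hand, 39.0 kcal/mol plus 3.0 kcal/mol gives 42.0 kcal/mol; computed in the conductor-like model of acetonitrile, the barrier is 40.0 kcal/mol, so that 2.0 kcal/mol lies between the two, inside the margin; with nothing added the gap would be 1.0 kcal/mol: on this step the rule does worse than leaving the barrier as it is.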